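`C[c:3]1[n:1][n:4][cH:5][n:8][n:7]1.COB(OC)/[CH:2]=[CH:6]/C`

Notes on this step, for later. The six-membered ring holds four nitrogens and two carbons. C3 carries a methyl group and has N1 and N7 as ring neighbours, while C5 carries a hydrogen and has N4 and N8 as ring neighbours. On the alkene, C2 carries the dimethoxyboryl group and C6 carries a methyl group. As drawn: `C[c:3]1[n:1][n:4][cH:5][n:8][n:7]1.COB(OC)/[CH:2]=[CH:6]/C>>COB(OC)[C@@H:2]1[C@:3]2(C)[N:1]=[N:4][C@@H:5]([N:8]=[N:7]2)[C@H:6]1C`.

The step drawn here, read from left to right, is a Diels-Alder reaction of an azine with an alkene.

C3-C2 and C5-C6 form. C2-C6 drops to a single bond, and N1-N4 and N7-N8 each rise to a double bond.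

What height should the structures alone suggest? The forecaster reasoned that the four ring nitrogens would make the ring a strong electron acceptor. It expected the barrier to depend mainly on how electron-rich the alkene would be. The forecaster thought the methyl group on C6 would help. It reasoned that the boryl group on C2 would be roughly neutral overall. The methyl group on C3 was thought to deactivate the ring slightly. The forecaster expected some extra cost at the saddle point from building a quaternary centre at C3. It concluded that nothing here would make the system exceptionally reactive, so it expected an ordinary barrier for an alkyl-substituted ring with a simple alkene.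

For the energy of the step, the forecaster reasoned that giving up the intact ring and one carbon-carbon pi bond for two carbon-carbon sigma bonds and two nitrogen-nitrogen double bonds would pay. It expected the bicyclic cage and the three substituents on adjacent new stereocentres to hold this back somewhat, but it still expected a clearly favourable step.

Ground rule for the energies: unless something else is named, an energy here is an electronic energy at ωB97M-V/def2-TZVP on geometries from B3LYP-D3(BJ)/def2-SVP in the gas phase, and a barrier is counted from the separated molecules. The calculation arrives at a barrier in electronic energy above the separated molecules at ωB97M-V/def2-TZVP//B3LYP-D3(BJ)/def2-SVP in the gas phase that comes to 13.3 kcal/mol. The blind forecast of 23.0 kcal/mol for the barrier in electronic energy above the separated molecules at ωB97M-V/def2-TZVP//B3LYP-D3(BJ)/def2-SVP in the gas phase was 9.7 kcal/mol too high.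

On the level of theory, with the saddle point and the minima on both sides kept as optimised at B3LYP-D3(BJ)/def2-SVP, the barrier in electronic energy above the separated molecules in the gas phase comes to 8.0 kcal/mol at B3LYP-D3(BJ)/def2-SVP, 8.6 kcal/mol at M06-2X/6-31G(d), 5.0 kcal/mol at PBE0-D3(BJ)/def2-SVP and 13.3 kcal/mol at ωB97M-V/def2-TZVP. Two of those levels deserve a direct comparison with the level of the geometry. Set against B3LYP-D3(BJ)/def2-SVP, M06-2X/6-31G(d)//B3LYP-D3(BJ)/def2-SVP moves the barrier, counted from the separated molecules, by 0.6 kcal/mol, which counts as about the same, both in electronic energy in the gas phase. Then the second pairing: set against B3LYP-D3(BJ)/def2-SVP, PBE0-D3(BJ)/def2-SVP//B3LYP-D3(BJ)/def2-SVP lowers the barrier, counted from the separated molecules, by 3.0 kcal/mol, both in electronic energy in the gas phase.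

Next come two shifts of the barrier: going from the gas phase to a conductor-like polarizable continuum model of acetonitrile at B3LYP-D3(BJ)/def2-SVP, in electronic energy, moves the barrier, counted from the separated molecules, by 0.8 kcal/mol, which counts as about the same, and going from the gas phase to the SMD (solvation model based on density) continuum model of acetonitrile at B3LYP-D3(BJ)/def2-SVP, in electronic energy, raises the barrier, counted from the separated molecules, by 2.2 kcal/mol. Then the remaining pair: going from the gas phase to a conductor-like polarizable continuum model of toluene at B3LYP-D3(BJ)/def2-SVP, in electronic energy, moves the barrier, counted from the separated molecules, by 0.5 kcal/mol, which counts as about the same, and going from the gas phase to the SMD (solvation model based on density) continuum model of toluene at B3LYP-D3(BJ)/def2-SVP, in electronic energy, raises the barrier, counted from the separated molecules, by 3.1 kcal/mol.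

Where does the step lead? The step ends on a reaction energy of -22.7 kcal/mol in electronic energy between the separate, relaxed molecules of the two sides at ωB97M-V/def2-TZVP//B3LYP-D3(BJ)/def2-SVP in the gas phase. The blind forecast of -33.0 kcal/mol for the reaction energy in electronic energy between the separate, relaxed molecules of the two sides at ωB97M-V/def2-TZVP//B3LYP-D3(BJ)/def2-SVP in the gas phase was 10.3 kcal/mol too low. The path itself has a reaction energy of -15.4 kcal/mol in electronic energy between the minima at the two ends of the path at ωB97M-V/def2-TZVP//B3LYP-D3(BJ)/def2-SVP in the gas phase. The same path has a reaction energy of -9.2 kcal/mol in electronic energy between the minima at the two ends of the path at B3LYP-D3(BJ)/def2-SVP in the gas phase.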